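Drawn as `C[C@@H:8]1[CH:5]=[C:1](c2ccccc2F)[CH2:9][N:6]=[N:7]1>>C/[CH:8]=[CH:5]/[C:1](c1ccccc1F)=[CH2:9].[N:6]#[N:7]`, the step has a methyl group and a hydrogen on C8, a hydrogen on C5, two hydrogens on C9, and on C1 a fluorophenyl group, its fluorine ortho to the carbon attached to C1.

As drawn, from left to right, this step is a retro-Diels-Alder loss of dinitrogen from a 3,6-dihydropyridazine to a diene.

What stands on each side? The left side holds one molecule, a six-membered ring with two adjacent nitrogen atoms joined by a double bond, and with one carbon-carbon double bond. The right side holds two molecules: an open-chain diene that carries the fluorophenyl group, and dinitrogen.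

Which bonds are gone, and which are new? C8-N7 breaks and C9-N6 breaks, and the two nitrogen atoms leave the carbon chain as one molecule. No pair of atoms that stands apart on the left is bonded on the right.

What becomes of the bonds between the atoms that stay joined? C8-C5 rises to a double bond, C1-C9 rises to a double bond, and C5-C1 drops to a single bond. N6-N7, double in the ring, is triple in dinitrogen.

What does the drawing show at the chain ends? In the ring, C8 is a stereocentre bearing methyl, hydrogen, C5 and N7. In the diene, C8 is an alkene carbon, its methyl group trans to C1 across C8-C5, and C9 is a methylene end.

By reaction energy is meant the difference between the separate, relaxed molecules of the two sides; all energies are electronic energies in the gas phase; the geometries come from B3LYP-D3(BJ)/def2-SVP and stay the same at both levels.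

The reaction energy of this step is -29.8 kcal/mol at B3LYP-D3(BJ)/def2-SVP, -36.2 kcal/mol at B3LYP-D3(BJ)/def2-TZVP: the reaction energy shifts by -6.4 kcal/mol.

In this class, with 345 steps counted, the shift has its median at -6.1 kcal/mol; -6.6 kcal/mol to -5.5 kcal/mol holds eight of ten; this step is among those counted and lies inside that span.

With a further step of this class in hand, the reaction energy at B3LYP-D3(BJ)/def2-TZVP is estimated as the one at B3LYP-D3(BJ)/def2-SVP less 6.1 kcal/mol; the margin is 0.6 kcal/mol (how far the span above reaches from its median); the margin is on the shift between the two levels alone, not on how accurate either level is.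

Worked on this step, -29.8 kcal/mol less 6.1 kcal/mol makes -35.9 kcal/mol, where B3LYP-D3(BJ)/def2-TZVP gives -36.2 kcal/mol; the difference, 0.3 kcal/mol, is inside the margin.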